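`CC(=O)/[CH:9]=[N+:7](/C)[O-:6].COC(=O)CC[C:4]#[CH:8]>>COC(=O)CC[C:4]1=[CH:8][O:6][N:7](C)[C@@H:9]1C(C)=O`

`CC(=O)/[CH:9]=[N+:7](/C)[O-:6].c1cncc(C[C:4]#[CH:8])c1>>CC(=O)[C@@H:9]1[N:7](C)[O:6][CH:8]=[C:4]1Cc1cccnc1`

As drawn, from left to right, either reaction is a 1,3-dipolar cycloaddition of a nitrone to an alkyne.

One swap separates the (methoxycarbonyl)methyl member from the 3-pyridyl member: the group hanging on the alkyne's methylene. Everything else is shared. The nitrone is the same in both: C9 is double-bonded to N7, C9 carries an acetyl group and a hydrogen, and N7 carries a methyl group and O6. Formal charges are plus on N7 and minus on O6. The partner is a terminal alkyne: C8 is the end carbon with its hydrogen, and C4 is the inner carbon with the methylene on it. In the (methoxycarbonyl)methyl member, that methylene carries a second methylene and then a methyl ester. In the 3-pyridyl member, it carries a pyridine ring, joined through the ring carbon at position three. Note for later: the changed group sits on neither reacting carbon, and the methylene stands between it and C4.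

Two bonds form, C9-C4 and O6-C8. No bond breaks as drawn. C9-N7 drops to a single bond, and C4-C8 drops to a double bond. Each member ends as a neutral ring of five atoms, running C4, C8, O6, N7, C9, with its double bond between C4 and C8. The acetyl group stays on C9, the methyl group on N7 and the methylene with its changed group on C4.

Either member's barrier starts from the separated molecules; the numbers compared are electronic energies in the gas phase; no lower barrier is named where the two lie within 1.0 kcal/mol; the energies at both levels rest on the geometries optimised at B3LYP-D3(BJ)/def2-SVP.

At B3LYP-D3(BJ)/def2-SVP, the (methoxycarbonyl)methyl member has a barrier of 4.8 kcal/mol and the 3-pyridyl member one of 4.4 kcal/mol, a gap of 0.4 kcal/mol: too close to call.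

For the (methoxycarbonyl)methyl member the barrier at B3LYP-D3(BJ)/def2-TZVP is 11.3 kcal/mol, for the 3-pyridyl member it is 10.1 kcal/mol; the gap is 1.2 kcal/mol, and the lower barrier is the 3-pyridyl member's.

From B3LYP-D3(BJ)/def2-SVP to B3LYP-D3(BJ)/def2-TZVP the (methoxycarbonyl)methyl member's barrier moves by +6.5 kcal/mol and the 3-pyridyl member's by +5.7 kcal/mol; the 3-pyridyl member's barrier less the (methoxycarbonyl)methyl member's makes a gap of -0.4 kcal/mol before the change and of -1.2 kcal/mol after, a move of 0.8 kcal/mol.

Over 438 counted pairs, made of 420 reactions of this class, a single barrier moves by a median of 4.9 kcal/mol, the gap of a pair by a median of 0.4 kcal/mol, signs left aside; eight of ten gaps stay within 0.8 kcal/mol; 285 of the pairs have a gap that is called at B3LYP-D3(BJ)/def2-SVP: at B3LYP-D3(BJ)/def2-TZVP the order is kept in 253 of these, turned round in none and too close to call in 32; the class's count takes in this pair too.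

Should a further pair of this class come up, the gap at B3LYP-D3(BJ)/def2-TZVP is usually found within 0.8 kcal/mol of the gap at B3LYP-D3(BJ)/def2-SVP; a barrier by itself moves by 4.9 kcal/mol in the median, at least twice as far as a gap (0.4 kcal/mol); none of these numbers says how accurate either level is.

Worked on this pair: a move of 0.8 kcal/mol, within the allowance of 0.8 kcal/mol; and an order that cannot be called at B3LYP-D3(BJ)/def2-SVP is called at B3LYP-D3(BJ)/def2-TZVP: the lower barrier is the 3-pyridyl member's.

How often such an estimate holds was counted on some computed cases of the class; for further cases it may hold less often.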